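The reactant `C[C:8]1([CH:6]=O)C[CH:1]1[C:5]#N` is a cyclopropane. Ring carbon C8 bears a methyl group and the formyl group, whose carbon is C6. The neighbouring ring carbon C1 bears the cyano group, whose carbon is C5. The third ring atom is an unsubstituted methylene.

The products are `C[C:8]1=[CH:1]C1` and `N#[C:5][CH:6]=O`. To get there, C6-C5 forms, C8-C6 breaks and C1-C5 breaks. In the drawn structures C8-C1 rises to a double bond inside the three-membered ring. The reacting atoms C8, C6, C5 and C1 form a ring of four atoms at the transition state.

What would one say from the structures alone? The forecaster reasoned that the formyl carbon would accept the cyano carbon readily. It reasoned that C6-C5 would therefore start to form while C1-C5 gave way, and that C8-C6 would stretch only afterwards. The forecaster pictured a single saddle point whose path would nevertheless run in two stages, with migration of the cyano group expected to precede the fragmentation.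

The forecaster thought that a carbon group would be handed across a small cyclic arrangement with poor overlap. It reasoned that a double bond inside a three-membered ring would be costly and that the second fragment would repay little of that cost. The forecaster concluded that the transition state should therefore look like the products, and that the barrier should be high.

Two conventions are needed to follow the path. On the energies, barriers are counted from the minimum at the reactant end of the path; unless something else is named they are given in electronic energy, in the gas phase, at B3LYP-D3(BJ)/def2-SVP. On the bonding, charges are IAO charges and bond orders are Wiberg bond orders in the IAO basis.

Where do the three bonds around C5 and C6 stand on the way up? In the calculation, 25% into the stretch of the path in which the bonds change, the electronic energy at B3LYP-D3(BJ)/def2-SVP in the gas phase stands at 61.8 kcal/mol above the minimum at the reactant end of the path; C6-C5 is 1.95 Å long (bond order 0.25), C8-C6 is 1.55 Å long (0.90), C1-C5 is 1.75 Å long (0.83).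

Where does the summit lie? The transition state comes at 55% of the stretch of the path in which the bonds change. As to its position, the blind forecast that the transition state would be late holds: judged by how far the bond changes have come, the transition state is late.

How high is it? The computed path has a 96.2 kcal/mol barrier in electronic energy above the minimum at the reactant end of the path at B3LYP-D3(BJ)/def2-SVP in the gas phase. A single-point energy on the same geometry yields a 99.8 kcal/mol barrier in electronic energy above the minimum at the reactant end of the path at ωB97M-V/def2-TZVP//B3LYP-D3(BJ)/def2-SVP in the gas phase. Regarding this height, the blind forecast of 58.0 kcal/mol for the barrier in electronic energy above the minimum at the reactant end of the path at B3LYP-D3(BJ)/def2-SVP in the gas phase was 38.2 kcal/mol too low.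

Which bonds go with which? For the two bonds to the cyano carbon, along the path C1-C5 and C6-C5 change together. The bond between the ring and the formyl carbon is the remaining one: along the path C8-C6 lags behind C1-C5. The blind forecast that C6-C5 would change before C8-C6 along the path holds: along the path C8-C6 lags behind C6-C5.

Does that sequence split the path into separate parts? The forecast that the path would run in two stages does not hold: along the path the bonds change in one stage.

What is left of the old bonds at the far end, where the two fragments are to be looked at? There, 100% into the stretch of the path in which the bonds change, the electronic energy at B3LYP-D3(BJ)/def2-SVP in the gas phase stands at 68.2 kcal/mol above the minimum at the reactant end of the path; C6-C5 is 1.48 Å long (bond order 0.99), C8-C6 is 2.29 Å long (0.12), C1-C5 is 2.49 Å long (0.04).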